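`C=C[C:2]#[N+:1][O-:4].CC(C)(C)[C:6]#[CH:3]>>C=C[c:2]1[n:1][o:4][c:6](C(C)(C)C)[cH:3]1`

`C=C[C:2]#[N+:1][O-:4].COB(OC)[C:6]#[CH:3]>>C=C[c:2]1[n:1][o:4][c:6](B(OC)OC)[cH:3]1`

Each of the two reactions drawn here, read from left to right, is a 1,3-dipolar cycloaddition of a nitrile oxide to an alkyne.

The single change between the two structures is the group on C6: the tert-butyl member carries a tert-butyl group there, attached through its quaternary carbon, and the dimethoxyboryl member carries a dimethoxyboryl group, attached through boron, which also holds two methoxy groups. C6 is a reacting atom, one end of the alkyne triple bond C3-C6, and it gains a bond in the reaction; the other end, C3, bears hydrogen. The other reactant is the same molecule in both members, a nitrile oxide with a vinyl group on C2. In it, C2 is triply bonded to N1, which carries a positive formal charge and is bonded to O4, which carries a negative one. Two bonds form in both members: C2-C3 joins the nitrile oxide carbon to the hydrogen-bearing alkyne carbon, and O4-C6 joins the oxygen to the substituted alkyne carbon. No bond breaks as drawn. C2-N1 and C3-C6, both triple in the reactants, stand as ring bonds in the products. Each product is an isoxazole, a ring of five atoms, C2, N1, O4, C6 and C3, with the vinyl group on C2 and the varied group on C6.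

The kind of energy and the level stay the same throughout: electronic energy, at B3LYP-D3(BJ)/def2-SVP; the zero of both barriers is the separated molecules; no lower barrier is named where the two lie within 1.0 kcal/mol; the energies in both media rest on the geometries optimised in the gas phase.

For the tert-butyl member the barrier in the gas phase is 9.0 kcal/mol, for the dimethoxyboryl member it is 6.9 kcal/mol; between the two lies a gap of 2.1 kcal/mol, the dimethoxyboryl member being the lower.

In a conductor-like polarizable continuum model of toluene the calculation gives 10.2 kcal/mol for the tert-butyl member and 7.6 kcal/mol for the dimethoxyboryl member; between the two lies a gap of 2.6 kcal/mol, the dimethoxyboryl member being the lower.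

Going from the gas phase to the conductor-like model of toluene, the barrier of the tert-butyl member moves by +1.2 kcal/mol, that of the dimethoxyboryl member by +0.7 kcal/mol; the gap, the dimethoxyboryl member's barrier less the tert-butyl member's, goes from -2.1 kcal/mol to -2.6 kcal/mol: a move of 0.5 kcal/mol.

Among 182 counted pairs that 139 reactions of the class form, the sizes of the moves have these medians: 1.1 kcal/mol for a barrier, 0.2 kcal/mol for a gap; for eight of ten gaps the move is 0.5 kcal/mol or less; 99 of the pairs have a gap that is called in the gas phase: in the conductor-like model of toluene the order is kept in 92 of these, turned round in none and too close to call in 7; this pair is among those counted.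

If a further pair of this class is in question, the gap in the gas phase carries over to the conductor-like model of toluene as it is, within 0.5 kcal/mol in eight cases of ten; against a gap's 0.2 kcal/mol, a barrier's own median move is 1.1 kcal/mol: twice as much or more; how true the continuum model is lies outside these numbers.

This pair's own move of the gap, 0.5 kcal/mol, lies within the 0.5 kcal/mol that covers eight cases of ten; the order of the two holds, with the dimethoxyboryl member the lower in the gas phase as in the conductor-like model of toluene.

How often such an estimate holds was counted on some computed cases of the class; for further cases it may hold less often.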